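`[CH:5]#[N+:9][NH-:4].CC(C)C[CH:3]=[CH2:6]`

The ring of atoms in which the bonds change runs C5, C6, C3, N4, N9 and from N9 back to C5: five atoms at the saddle point, and the reaction as drawn is `[CH:5]#[N+:9][NH-:4].CC(C)C[CH:3]=[CH2:6]>>CC(C)C[C@H:3]1[NH:4][N:9]=[CH:5][CH2:6]1`. The step drawn here, read from left to right, is a 1,3-dipolar cycloaddition of a nitrile imine to an alkene.

Take the molecule on the left. It is a chain of three heavy atoms. C5 carries one hydrogen and is joined by a triple bond to N9. N9 carries no hydrogen and holds the formal positive charge. N4 is joined to N9 by a single bond, carries one hydrogen and holds the formal negative charge. The two ends of this chain are C5 and N4, and hydrogen is all that stands on them.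

The molecule on the right is an alkene with its double bond at the end of the carbon chain. C6 is the methylene end, with two hydrogens. C3 carries one hydrogen and the isobutyl group, which is joined to C3 through its own methylene carbon; the branching carbon with its two methyl groups stands one atom further out. That group is the one carbon substituent on any of the reacting atoms.

Now read which atom meets which. The new bond C5-C6 forms between the carbon end of the chain and the methylene end of the alkene. The new bond N4-C3 forms between the nitrogen end of the chain and the alkene carbon that bears the isobutyl group. Two bonds form, and no bond breaks in the drawing. C5-N9 drops to a double bond. C6-C3 drops to a single bond. N9-N4 is drawn single on both sides.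

In the product all five atoms lie in one ring. N4 has its hydrogen and is joined to C3 and N9. N9 is joined by its double bond to C5, which has its one hydrogen. C6 has its two hydrogens and links C5 to C3. C3 has its hydrogen and the isobutyl group, and it is a stereocentre, drawn with one fixed hand. Both formal charges are gone.

How far a bond has come means the share that it has made of its change in Wiberg bond order between the path's two ends; energies are electronic, at B3LYP-D3(BJ)/def2-SVP, in the gas phase, counted from the complex of the two partners. The barrier comes to 10.2 kcal/mol, the reaction energy to -56.5 kcal/mol. The saddle point in numbers: C5-C6 2.29 Å (bond order 0.28) and N4-C3 2.46 Å (bond order 0.21). There the two forming bonds have come 24% of their way on the mean; in its class, 273 steps computed alike, the median is 23% and eight of ten lie between 19% and 26%: this step lies inside that span. Cut in two at their median reaction energy, -56.0 kcal/mol, these steps part so: the more downhill half has its saddle points at a median of 22%, the other half at 25%: in this class the bonds have come less far at the saddle points of the more downhill steps; this step is of the more downhill half. Three classes computed alike, in the order of their median reaction energies, each with that median and with the median of how far the bonds have come at its saddle points: this step's class, 273 steps: -56.0 kcal/mol, 23%; a hetero-Diels-Alder reaction of a heterodiene with an alkene, 165 steps: -29.0 kcal/mol, 35%; a 1,3-shift of a silyl group from nitrogen to oxygen, 46 steps: +9.2 kcal/mol, 51%. On a next step of this step's class allow for 4 points to either side of the class's median: eight of ten or more of its steps lie within that; less far the more downhill that next step is.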